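`O=c1o[cH:3][cH:9][cH:6][cH:7]1.C/[CH:8]=[CH:1]/C`

What happens to this cycloaddition when the methyl group on C8 of the alkene is swapped for a methylthio group?

Let us read the drawing before any number. The methyl member is drawn as `O=c1o[cH:3][cH:9][cH:6][cH:7]1.C/[CH:8]=[CH:1]/C>>C[C@@H:8]1[C@H:7]2C(=O)O[C@H:3]([CH:9]=[CH:6]2)[C@H:1]1C`. Its alkene is `C/[CH:8]=[CH:1]/C`, and the methylthio member takes `C/[CH:1]=[CH:8]/SC` in its place, with the same ring `O=c1[cH:7][cH:6][cH:9][cH:3]o1` as partner. In that ring, C3 stands next to the ring oxygen and C7 next to the ring carbonyl. The two bonds that form are C7-C8 and C3-C1. Along the way C8-C1, C3-C9 and C6-C7 drop to single bonds, and C6-C9 rises to a double bond. C1 carries a methyl group in both members. The varied group sits directly on C8, an atom that gains a bond.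

The forecaster reasoned that a sulfur lone pair on C8 would act as a strong donor. It expected that donor to push up the highest occupied orbital of the alkene. The forecaster argued that sulfur would be a better donor than a methyl group. It judged that this would outweigh the extra size of the group at C8. The forecaster pictured a polarized transition state for the methylthio member. The forecaster expected the methylthio member to have the lower barrier, and it guessed a size for the gap between the two.

Unless something else is named, an energy here is an electronic energy at ωB97M-V/def2-TZVP on geometries from B3LYP-D3(BJ)/def2-SVP in the gas phase and a barrier is counted from the separated molecules. The blind forecast that the methylthio member would have the lower barrier holds: the barrier in electronic energy above the separated molecules at ωB97M-V/def2-TZVP//B3LYP-D3(BJ)/def2-SVP in the gas phase for the methylthio member, 19.4 kcal/mol, is lower than that for the methyl member, 21.8 kcal/mol. On the size of the gap, the blind forecast of 3.0 kcal/mol for the gap by which the methylthio member would lie below the other, both barriers taken in electronic energy above the separated molecules at ωB97M-V/def2-TZVP//B3LYP-D3(BJ)/def2-SVP in the gas phase, came out 0.6 kcal/mol too large, which counts as a hit. Side by side, the barrier in electronic energy above the separated molecules at ωB97M-V/def2-TZVP//B3LYP-D3(BJ)/def2-SVP in the gas phase of the methylthio member lies 2.4 kcal/mol below that of the methyl member.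

Now to the transition states, one bond at a time. The group that was changed stands on C8. The bond to ask about next is C7-C8. C7-C8 at the transition state of the methylthio member, 2.71 Å, is longer than that bond at the transition state of the methyl member, 2.29 Å. Its partner is C3-C1, at the other end of the alkene. C3-C1 at the transition state of the methyl member, 2.14 Å, is longer than that bond at the transition state of the methylthio member, 1.89 Å. Inside the methyl member, C7-C8 at the transition state of the methyl member, 2.29 Å, is longer than C3-C1, 2.14 Å. Inside the methylthio member, C3-C1 at the transition state of the methylthio member, 1.89 Å, is shorter than C7-C8, 2.71 Å.

Distances are one measure, and bond orders give us another. Bond orders are Wiberg bond orders in the IAO basis, at B3LYP-D3(BJ)/def2-SVP. For C7-C8, the share of its change in bond order that C7-C8 has made at the transition state of the methyl member, 36%, is larger than that at the transition state of the methylthio member, 22%. For C3-C1, the share of its change in bond order that C3-C1 has made at the transition state of the methyl member, 43%, is smaller than that at the transition state of the methylthio member, 58%. Within the methylthio member, at the transition state of the methylthio member, C3-C1 is further along than C7-C8. As for the place of each saddle point on the path, the transition state of the methyl member is early, and the transition state of the methylthio member is central. At the far end of the step, the reaction energy in electronic energy between the separate, relaxed molecules of the two sides at ωB97M-V/def2-TZVP//B3LYP-D3(BJ)/def2-SVP in the gas phase for the methyl member, -30.3 kcal/mol, and that for the methylthio member, -30.3 kcal/mol, are about the same.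

How does the barrier in this pair go with the C3-C1 distance at the transition state?

In this pair the lower barrier in electronic energy above the separated molecules at ωB97M-V/def2-TZVP//B3LYP-D3(BJ)/def2-SVP in the gas phase goes with the shorter C3-C1 distance at the transition state.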